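Read from the drawn structures, the diene partner `Cl[c:1]1o[cH:2][cH:6][cH:7]1` is a five-membered ring with one oxygen atom, and that oxygen joins C1 and C2. C1 carries a chlorine atom; C2, C6 and C7 each carry a hydrogen. The alkene partner `C/[CH:8]=[CH:9]\C#N` has a methyl group on C8 and a cyano group on C9. In the product `C[C@H:8]1[C@@:1]2(Cl)O[C@H:2]([CH:6]=[CH:7]2)[C@H:9]1C#N` two new bonds are present: C1-C8 forms, which places the methyl-bearing carbon next to the chlorine-bearing one, and C2-C9 forms, which places the cyano-bearing carbon next to the unsubstituted carbon beside the oxygen. Within the former diene, C1-C7 drops to a single bond, C6-C2 drops to a single bond, and C7-C6 rises to a double bond. In the alkene, C8-C9 drops to a single bond. At the saddle point the reacting atoms form a ring of six atoms, and the arrangement located is the exo one.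

The saddle point and the minima on both sides were optimised at B3LYP-D3(BJ)/def2-SVP in the gas phase; every other level discussed below is a single point on those structures. Two questions are open for this case. How high is the barrier at each level? And by how much does each number differ from that of the geometry's own level?

A convention is needed before any energy is quoted: barriers are counted from the separated molecules; unless something else is named they are given in electronic energy, in the gas phase, at B3LYP-D3(BJ)/def2-SVP. For the geometry's own level the calculation gives an 18.9 kcal/mol barrier in electronic energy above the separated molecules at B3LYP-D3(BJ)/def2-SVP in the gas phase. With the other basis set for this pairing, the result is an 18.5 kcal/mol barrier in electronic energy above the separated molecules at B3LYP-D3(BJ)/6-31G(d)//B3LYP-D3(BJ)/def2-SVP in the gas phase. Next in the series stands a 19.7 kcal/mol barrier in electronic energy above the separated molecules at M06-2X/6-311+G(d,p)//B3LYP-D3(BJ)/def2-SVP in the gas phase. The two single points that follow yield a 15.5 kcal/mol barrier in electronic energy above the separated molecules at PBE0-D3(BJ)/def2-SVP//B3LYP-D3(BJ)/def2-SVP in the gas phase and then an 18.9 kcal/mol barrier in electronic energy above the separated molecules at PBE0-D3(BJ)/def2-TZVP//B3LYP-D3(BJ)/def2-SVP in the gas phase. The series closes with a 21.4 kcal/mol barrier in electronic energy above the separated molecules at ωB97X-D/def2-SVP//B3LYP-D3(BJ)/def2-SVP in the gas phase.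

The reaction energies form a separate set. The optimised structures of the two sides yield a -8.2 kcal/mol reaction energy in electronic energy between the separate, relaxed molecules of the two sides at B3LYP-D3(BJ)/def2-SVP in the gas phase. The single points return a -10.2 kcal/mol reaction energy in electronic energy between the separate, relaxed molecules of the two sides at B3LYP-D3(BJ)/6-31G(d)//B3LYP-D3(BJ)/def2-SVP in the gas phase and a -13.6 kcal/mol reaction energy in electronic energy between the separate, relaxed molecules of the two sides at M06-2X/6-311+G(d,p)//B3LYP-D3(BJ)/def2-SVP in the gas phase. Then come a -16.7 kcal/mol reaction energy in electronic energy between the separate, relaxed molecules of the two sides at PBE0-D3(BJ)/def2-SVP//B3LYP-D3(BJ)/def2-SVP in the gas phase and a -13.2 kcal/mol reaction energy in electronic energy between the separate, relaxed molecules of the two sides at PBE0-D3(BJ)/def2-TZVP//B3LYP-D3(BJ)/def2-SVP in the gas phase. The remaining value is a -13.9 kcal/mol reaction energy in electronic energy between the separate, relaxed molecules of the two sides at ωB97X-D/def2-SVP//B3LYP-D3(BJ)/def2-SVP in the gas phase.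

What remains is the second question, taken in the same order of levels. Set against B3LYP-D3(BJ)/def2-SVP, B3LYP-D3(BJ)/6-31G(d)//B3LYP-D3(BJ)/def2-SVP moves the barrier, counted from the separated molecules, by 0.4 kcal/mol, which counts as about the same, both in electronic energy in the gas phase. Set against B3LYP-D3(BJ)/def2-SVP, M06-2X/6-311+G(d,p)//B3LYP-D3(BJ)/def2-SVP moves the barrier, counted from the separated molecules, by 0.8 kcal/mol, which counts as about the same, both in electronic energy in the gas phase. Set against B3LYP-D3(BJ)/def2-SVP, PBE0-D3(BJ)/def2-SVP//B3LYP-D3(BJ)/def2-SVP lowers the barrier, counted from the separated molecules, by 3.4 kcal/mol, both in electronic energy in the gas phase. Set against B3LYP-D3(BJ)/def2-SVP, PBE0-D3(BJ)/def2-TZVP//B3LYP-D3(BJ)/def2-SVP moves the barrier, counted from the separated molecules, by 0.0 kcal/mol, which counts as about the same, both in electronic energy in the gas phase. Set against B3LYP-D3(BJ)/def2-SVP, ωB97X-D/def2-SVP//B3LYP-D3(BJ)/def2-SVP raises the barrier, counted from the separated molecules, by 2.5 kcal/mol, both in electronic energy in the gas phase.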